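Look at the two molecules with me, starting with the groups on the reacting atoms. In `C[N-:7][N+:9]#[C:6]C(F)(F)F` the carbon C6 carries a trifluoromethyl group, and N7, drawn with a negative charge, carries a methyl group; N9 between them is drawn with a positive charge. In `C[CH:2]=[CH2:3]` C2 bears a methyl group and C3 is the methylene end. What must happen? C6-C2 forms and N7-C3 forms, giving `C[N:7]1[N:9]=[C:6](C(F)(F)F)[C@@H:2](C)[CH2:3]1`. The reacting atoms form a ring of five atoms at the transition state. Now the open questions: how high is the barrier, and what do you mean when you say "the barrier"?

You need a convention, and here it is: barriers are counted from the separated molecules; unless something else is named they are given in electronic energy, in the gas phase, at ωB97M-V/def2-TZVP//B3LYP-D3(BJ)/def2-SVP. On that footing the calculation finds a barrier of 7.8 kcal/mol in electronic energy above the separated molecules at ωB97M-V/def2-TZVP//B3LYP-D3(BJ)/def2-SVP in the gas phase.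

Now walk with me through the other ways of quoting it. What does zero-point energy do? You get a barrier of 8.9 kcal/mol in electronic energy with zero-point energy above the separated molecules at ωB97M-V/def2-TZVP//B3LYP-D3(BJ)/def2-SVP in the gas phase. With enthalpy the same saddle point shows a barrier of 8.3 kcal/mol in enthalpy above the separated molecules at ωB97M-V/def2-TZVP//B3LYP-D3(BJ)/def2-SVP in the gas phase. And free energy? The computed value is a barrier of 22.2 kcal/mol in free energy (harmonic, 1 atm) above the separated molecules at ωB97M-V/def2-TZVP//B3LYP-D3(BJ)/def2-SVP in the gas phase.

Next comes the treatment of low modes after Grimme. Zero-point energy and enthalpy stay harmonic in it, while the entropy of every vibration is placed between that of a harmonic oscillator and that of a free rotor, moving toward the rotor as the vibration gets softer. So you are back at free energy. Treated this way, the step has a barrier of 22.0 kcal/mol in free energy (low modes after Grimme, 1 atm) above the separated molecules at ωB97M-V/def2-TZVP//B3LYP-D3(BJ)/def2-SVP in the gas phase.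

Which standard state do you want? Switching it in the harmonic treatment leaves you with a barrier of 20.3 kcal/mol in free energy (harmonic, 1 M) above the separated molecules at ωB97M-V/def2-TZVP//B3LYP-D3(BJ)/def2-SVP in the gas phase, and with the Grimme treatment you obtain a barrier of 20.1 kcal/mol in free energy (low modes after Grimme, 1 M) above the separated molecules at ωB97M-V/def2-TZVP//B3LYP-D3(BJ)/def2-SVP in the gas phase.

Finally, where does the count start? The two partners form a complex on their way in. Counting from there, the optimised structures yield a barrier of 11.2 kcal/mol in electronic energy above the complex of the two partners at ωB97M-V/def2-TZVP//B3LYP-D3(BJ)/def2-SVP in the gas phase. For free energy from that starting point you read a barrier of 14.0 kcal/mol in free energy (low modes after Grimme, 1 M) above the complex of the two partners at ωB97M-V/def2-TZVP//B3LYP-D3(BJ)/def2-SVP in the gas phase.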